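The bonds to make and break stand between named atoms in this drawing: `C[C@@H:6]1OC(=O)[NH:1][CH2:8]1>>C[CH2:6]OC(=O)[NH+:1]=[CH-:8]`. A carbon-hydrogen bond forms, a carbon-carbon bond breaks, a carbon-hydrogen bond breaks and a carbon-nitrogen single bond becomes a double bond: this pattern the step shares with the other members of its class, steps that start from one molecule, all from two public data sets, all recomputed at one level. In the steps of one class the same bonds change and the same ones share an atom; the members have at most 10 non-hydrogen atoms.

The reactant `C[C@H:6]1[CH2:8][NH:1]C(=O)O1` is a cyclic carbamate, a five-membered ring of C6, a ring oxygen, the carbonyl carbon, N1 and C8. C6 carries a methyl group, one hydrogen and the ring oxygen, and it is a stereocentre as drawn. C8 is a methylene carbon between C6 and N1, and H8 is one of its two hydrogens. N1 carries one hydrogen and is bonded to the carbonyl carbon. In the step, the C8-H8 bond breaks and the C6-H8 bond forms, both on the same hydrogen. The C6-C8 bond breaks, and the ring opens there. The C8-N1 bond rises to a double bond. At the saddle point, three of the four named atoms form a ring, and the other labelled atom lies outside it. The product `[CH-:8]=[NH+:1]C(=O)O[CH2:6]C` is an open chain: C6 is now the methylene carbon of an ethoxy group, with the former H8 as its new hydrogen, and C8 is a terminal carbon with one hydrogen and a formal negative charge, doubly bonded to N1, which bears a formal positive charge. The stereocentre at C6 is gone.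

One level throughout, B3LYP-D3(BJ)/def2-SVP, geometries and harmonic frequencies included; 298.15 K, an ideal gas at 1 atm; in this class one molecule passes through the saddle point; each barrier is taken from the minimum at the reactant end of the path. To reach a free energy of activation the electronic barrier is corrected for zero-point energy, for thermal enthalpy and, through minus the temperature times its change, for entropy. In electronic energy the barrier is 90.4 kcal/mol, in free energy 85.6 kcal/mol: this step's correction comes to -4.8 kcal/mol. A lone molecule gives up neither its translation nor much of its rotation on the way up, so the entropy term stays small: -0.4 kcal/mol. In the 89 steps counted for this class the median correction is -5.5 kcal/mol, four in five from -6.4 kcal/mol to -4.3 kcal/mol; this step's correction lies inside that range. With only the electronic barrier of a further step in hand: take off 5.5 kcal/mol, keep 1.2 kcal/mol as margin; at least four of five counted steps lay inside. On this step the rule predicts 84.9 kcal/mol, the calculation finds 85.6 kcal/mol, 0.7 kcal/mol away, inside the margin.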